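`C/[N:7]=[CH:8]/N[CH2:5][CH:4]=O`

Bonds to make and break, by their labels: compare C5-C8, C4-N7, C5-C4 and C8-N7 on the two sides of `C/[N:7]=[CH:8]/N[CH2:5][CH:4]=O>>C[N:7]([CH:4]=O)[CH:8]1N[CH2:5]1`. In this step, as in every member of its class, a carbon-carbon bond forms, a carbon-nitrogen bond forms, a carbon-carbon bond breaks and a carbon-nitrogen double bond becomes a single bond; the members are steps that start from one molecule, all from a public data set and recomputed here. Of a structure only the changing bonds, and which of them have an atom in common, decide on membership; 10 non-hydrogen atoms is the largest member's size.

What is the reactant, then? It is one open chain, with a methyl group at one end and an aldehyde group at the other. What sits at the reacting atoms? N7 carries the methyl group and a double bond to C8. C8 carries one hydrogen and an unlabelled nitrogen, and that nitrogen bears one hydrogen of its own and links C8 to the methylene carbon C5. C5 is bonded to C4, the carbon of the aldehyde group. Which changes does this step make? C5-C4 breaks, C4-N7 forms, C5-C8 forms, and C8-N7 drops to a single bond. Where do you find the ring of the reacting atoms? At the saddle point, C4, C5, C8 and N7 form a ring of four atoms. And what is new in the product? You now have a three-membered ring of C5, C8 and the unlabelled nitrogen. C8 bears N7 as a substituent on that ring, and N7 bears the methyl group and C4, with its oxygen and its hydrogen, as an amide nitrogen.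

In this class one molecule passes through the saddle point; level, geometries and harmonic frequencies: B3LYP-D3(BJ)/def2-SVP, gas phase; both barriers count from the minimum at the reactant end of the path. At absolute zero the vibrations still hold energy, the zero-point energy; its change up to the saddle point corrects the electronic barrier. This step's barrier is 85.1 kcal/mol in electronic energy and 83.9 kcal/mol with zero-point energy: a correction of -1.2 kcal/mol. 99 steps counted for the class: a median correction of -2.4 kcal/mol, four in five between -3.3 kcal/mol and -1.5 kcal/mol; this step's correction lies over that range. For a further step of the class: its electronic barrier less 2.4 kcal/mol, margin 0.9 kcal/mol: enough in at least four of five counted steps. Checked on this step itself: 82.7 kcal/mol from the rule, 83.9 kcal/mol from the calculation, a distance of 1.2 kcal/mol, outside the margin.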